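`C[N+:5]([C-:4](c1ccccc1F)[CH:2]=[CH2:7])=[CH2:9]>>C[N:5]1[C:4](c2ccccc2F)=[CH:2][CH2:7][CH2:9]1`

`C[N+:5]([C-:4](C1CC1)[CH:2]=[CH2:7])=[CH2:9]>>C[N:5]1[C:4](C2CC2)=[CH:2][CH2:7][CH2:9]1`

Taken from left to right as drawn, each of the two reactions is a 1,5-electrocyclisation of a C-vinyl azomethine ylide.

The two reactions differ in one group on C4: the 2-fluorophenyl member carries a 2-fluorophenyl group there, the cyclopropyl member a cyclopropyl group. On the left-hand side of each reaction stands an open-chain ylide in which N5 bears a methyl group and a formal positive charge. N5 is double-bonded to the methylene carbon C9 and singly bonded to C4, which bears a formal negative charge. C4 is also bonded to C2, and C2 is double-bonded to the terminal carbon C7. The right-hand side of each reaction is a neutral five-membered ring with one nitrogen atom in it. In both reactions C9-C7 forms and closes the ring. N5-C9 drops to a single bond, C2-C7 drops to a single bond, and C4-C2 rises to a double bond. The formal charges on N5 and C4 are gone on the right-hand side. The changed group sits directly on C4 on both sides: on the left-hand side on the negatively charged carbon, on the right-hand side on the ring carbon bonded to N5 and double-bonded to C2. C4 is no end of the new bond: C2 stands between it and C7, and N5 between it and C9.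

One definition serves both members: right-hand side less left-hand side, taken between the reactant and the product, each at its lowest located minimum; gas phase and electronic energy are common to the four reaction energies; the four numbers rest on the structures optimised at B3LYP-D3(BJ)/def2-SVP; lower means more negative or less positive, and a lower member is named only where the two differ by more than 1.0 kcal/mol. At B3LYP-D3(BJ)/def2-SVP the 2-fluorophenyl member shows a reaction energy of -36.6 kcal/mol, the cyclopropyl member one of -38.6 kcal/mol; the two differ by 2.0 kcal/mol, with the cyclopropyl member the lower. Taken at B3LYP-D3(BJ)/def2-TZVP, the reaction energy is -34.6 kcal/mol in the 2-fluorophenyl member's case and -36.0 kcal/mol in the cyclopropyl member's; the two differ by 1.4 kcal/mol, with the cyclopropyl member the lower. The cyclopropyl member's reaction energy less the 2-fluorophenyl member's equals the energy of an exchange on paper, in which the cyclopropyl member's reaction runs forwards and the 2-fluorophenyl member's backwards. The shifts from B3LYP-D3(BJ)/def2-SVP to B3LYP-D3(BJ)/def2-TZVP are +2.0 kcal/mol (the 2-fluorophenyl member) and +2.6 kcal/mol (the cyclopropyl member): the difference goes from -2.0 kcal/mol to -1.4 kcal/mol, a change of 0.6 kcal/mol. In this class, where 154 pairs of 112 reactions are counted, signs aside, the median is 2.7 kcal/mol for a reaction energy's shift and 0.4 kcal/mol for a difference's change, and 0.6 kcal/mol bounds the change in eight pairs out of ten; for the 132 pairs that can be ranked at B3LYP-D3(BJ)/def2-SVP, the ranking at B3LYP-D3(BJ)/def2-TZVP is the same in 127, reversed in none and too close to call in 5; this pair is one of the pairs counted for the class. Given a further pair from this class, the difference at B3LYP-D3(BJ)/def2-SVP is kept as the estimate at B3LYP-D3(BJ)/def2-TZVP, with 0.6 kcal/mol either way covering eight cases out of ten; the lower member stays the lower in 127 of 132 pairs that can be ranked; single reaction energies are shifted at least twice as much, 2.7 kcal/mol against 0.4 kcal/mol in the median; agreement between the two settings is counted; the accuracy of either level is a separate matter. Held against that rule, this pair's difference changes by 0.6 kcal/mol, within the rule's 0.6 kcal/mol; the ranking is the same both times: the cyclopropyl member lies lower at B3LYP-D3(BJ)/def2-SVP and at B3LYP-D3(BJ)/def2-TZVP.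

How often such an estimate holds was counted on some computed cases of the class; for further cases it may hold less often.

On the same geometries the more reliable ωB97M-V/def2-TZVP gives reaction energies of -44.7 kcal/mol for the 2-fluorophenyl member and -46.1 kcal/mol for the cyclopropyl member.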